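Exam question: for the reaction `c1cc([C:2]2=[CH:9][CH2:6]S[CH2:3]2)ccn1>>c1cc(-[c:2]2[cH:9][cH:6]s[cH:3]2)ccn1.[H][H]`, how high is the barrier at each available level of theory, and how far does each value differ from the value at the level of the geometry?

C3 and C6 each carry one of the departing hydrogens, H3 on C3 and H6 on C6, and both carbons are bonded to the ring sulfur. C3 also stands next to C2, which bears the pyridine ring, joined through the carbon opposite its nitrogen. C6 stands next to C9, which bears a hydrogen and no ring substituent. The bond between C2 and C9 is the one double bond of the five-membered ring as drawn. H3-C3 and C6-H6 break, and H3-H6 forms. C3-C2 and C9-C6 gain double-bond character, and C2-C9 drops to a single bond. The ring on the right is a thiophene, still carrying the pyridine ring on C2.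

The step drawn here, read from left to right, is a loss of dihydrogen from a five-membered ring (a 1,4-elimination across the ring).

The saddle point and the minima on both sides were optimised at B3LYP-D3(BJ)/def2-SVP, and each other level here is a single point on those geometries. What does it cost to reach this saddle point, and what do the two sides of the reaction differ by? Unless the sentence names something else, read every energy as electronic energy at B3LYP-D3(BJ)/def2-SVP in the gas phase and every barrier as measured from the reactant at its lowest located minimum.

The calculation arrives at a barrier that comes to 59.9 kcal/mol above the reactant at its lowest located minimum, in electronic energy at B3LYP-D3(BJ)/def2-SVP in the gas phase. Between the two sides of the step stands a reaction energy of 15.5 kcal/mol between the separate, relaxed molecules of the two sides, in electronic energy at B3LYP-D3(BJ)/def2-SVP in the gas phase.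

What happens when the functional stays B3LYP and the basis set changes? On those same geometries, the calculation yields a barrier that comes to 66.2 kcal/mol above the reactant at its lowest located minimum, in electronic energy at B3LYP/6-31G(d)//B3LYP-D3(BJ)/def2-SVP in the gas phase. The two sides of the step are separated by a reaction energy of 16.4 kcal/mol between the separate, relaxed molecules of the two sides, in electronic energy at B3LYP/6-31G(d)//B3LYP-D3(BJ)/def2-SVP in the gas phase. Going from B3LYP-D3(BJ)/def2-SVP to B3LYP/6-31G(d)//B3LYP-D3(BJ)/def2-SVP, in electronic energy in the gas phase, raises the barrier, counted from the reactant at its lowest located minimum, by 6.3 kcal/mol.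

And with a different functional on the original basis set? On the same geometries, the saddle point now comes out with a barrier that comes to 59.6 kcal/mol above the reactant at its lowest located minimum, in electronic energy at PBE0-D3(BJ)/def2-SVP//B3LYP-D3(BJ)/def2-SVP in the gas phase. For the two sides of the step, those geometries yield a reaction energy of 18.8 kcal/mol between the separate, relaxed molecules of the two sides, in electronic energy at PBE0-D3(BJ)/def2-SVP//B3LYP-D3(BJ)/def2-SVP in the gas phase. Going from B3LYP-D3(BJ)/def2-SVP to PBE0-D3(BJ)/def2-SVP//B3LYP-D3(BJ)/def2-SVP, in electronic energy in the gas phase, moves the barrier, counted from the reactant at its lowest located minimum, by 0.3 kcal/mol: the two values count as about the same.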